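The forecaster saw only the structures, the bonds that change, the level, the medium and what was asked, and it saw no number of the calculation. What it saw was this reaction: `Fc1ccc([N:1]=[N+:6]=[N-:9])cc1.Cl[C:2]#[CH:5]>>Fc1ccc(-[n:1]2[n:6][n:9][c:2](Cl)[cH:5]2)cc1`.

The step drawn here, read from left to right, is a 1,3-dipolar cycloaddition of an azide to an alkyne.

Partner A is `[N-:9]=[N+:6]=[N:1]c1ccc(F)cc1`, which bears N1, N6 and N9, and partner B is `[CH:5]#[C:2]Cl`, which bears C2 and C5. N1 carries the fluorinated aryl ring, C2 carries the chlorine and C5 carries a hydrogen. N1-C5 and N9-C2 are the two bonds that form. The product is drawn with a five-membered ring.

How high should the climb be? The forecaster reasoned that both partners must bend before bonding is felt. It expected partner A to behave like an ordinary aryl azide, with the fluorine on the ring as a weak perturbation. The chlorine on C2 should polarize partner B slightly and should lower its accepting orbital, which should help a little. The forecaster concluded that the barrier would lie somewhat below that of an unactivated alkyne with an aryl azide.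

How long should the two forming bonds be at the transition state? The forecaster pictured both distances as long. It reasoned that the ring would still be open and that partner B would be only partly bent. The forecaster expected N1-C5 to be the shorter distance, between the substituted nitrogen and the unsubstituted carbon. It expected N9-C2 to be the longer one, since the chlorine on C2 would stand in the way of that approach.

And what should the transition state look like? The forecaster judged that the two fragments would already be distorted while those bonds were still extended. It concluded that the transition state would be central.

Now the calculation, and the height comes first. Unless something else is named, an energy here is an electronic energy at ωB97M-V/def2-TZVP on geometries from B3LYP-D3(BJ)/def2-SVP in the gas phase and a barrier is counted from the complex of the two partners. In the calculation, the barrier in electronic energy above the complex of the two partners in the gas phase, always with the saddle point and the minima on both sides as optimised at B3LYP-D3(BJ)/def2-SVP, comes to 20.5 kcal/mol at B3LYP-D3(BJ)/def2-SVP, 25.1 kcal/mol at M06-2X/6-311+G(d,p), 24.6 kcal/mol at ωB97X-D/6-311+G(d,p), 24.3 kcal/mol at ωB97X-D/def2-SVP and 24.5 kcal/mol at ωB97M-V/def2-TZVP. The blind forecast of 24.5 kcal/mol for the barrier in electronic energy above the complex of the two partners at ωB97M-V/def2-TZVP//B3LYP-D3(BJ)/def2-SVP in the gas phase turned out exactly right, which counts as a hit.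

What lies at the far end of the path? The computed path ends with a reaction energy of -73.1 kcal/mol in electronic energy between the minima at the two ends of the path at ωB97M-V/def2-TZVP//B3LYP-D3(BJ)/def2-SVP in the gas phase.

What kind of point is the saddle? The computed structure has a single imaginary frequency of 439i cm-1. Along the path the bonds change in one stage. Of the stretching of the two forming bonds in the imaginary mode, N1-C5 makes up 33%, and of the stretching of the two forming bonds in the imaginary mode, N9-C2 makes up 67%.

How long are the two contacts in that structure? The optimised geometry has N1-C5 measuring 2.19 Å at the transition state. The forecast of 2.17 Å for N1-C5 turned out 0.02 Å too short, which counts as a hit. For the second contact the geometry has N9-C2 measuring 2.20 Å. The forecast of 2.32 Å for N9-C2 turned out 0.12 Å too long, which counts as a hit. N1-C5 at the transition state, 2.19 Å, and N9-C2, 2.20 Å, are about the same. The product has N1-C5 measuring 1.36 Å at the product end of the path and N9-C2 measuring 1.36 Å.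

Charges are IAO charges and bond orders are Wiberg bond orders in the IAO basis, at B3LYP-D3(BJ)/def2-SVP. What do the electrons do on the way up? For the nitrogen that bears the aryl ring the calculation has N1 with a charge of -0.26 e at the reactant end of the path and N1 with a charge of -0.17 e at the transition state. For the carbon that bears the hydrogen it has C5 with a charge of -0.24 e at the reactant end of the path and C5 with a charge of -0.20 e at the transition state. The two partners carry a net charge of 0.02 e on partner A at the transition state and a net charge of -0.02 e on partner B at the transition state.

How far have the bonds come? The optimised structure shows N1-C5 with a bond order of 0.27 at the transition state and N9-C2 with a bond order of 0.28. Beside them stand N6-N9 with a bond order of 2.15 and C5-C2 with a bond order of 2.50. N1-C5 has made 22% of its change in bond order, and N9-C2 has made 21% of its change in bond order. On average the two forming bonds stand at 21% of their change in bond order. N1-C5 and N9-C2 are about equally far along at the transition state. The blind forecast that the transition state would be central does not hold: the saddle point is early.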